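Which bonds change between the two sides of `O=[C:5]1[CH2:4][CH:3]=[C:6]1C(F)(F)F>>O=[C:5]=[C:6](C(F)(F)F)[CH:3]=[CH2:4]`? The trifluoromethyl group sits on C6, the carbonyl oxygen sits on C5, which is bonded to C6, C4 next to C5 is a methylene carbon, and C3 carries one hydrogen. As drawn, from left to right, this step is an electrocyclic ring opening of a cyclobutenone to a vinylketene. The left side is a four-membered all-carbon ring holding a ketone and one ring double bond. In it, C5 is joined to C4 and C6, and C3 is joined to C4 and doubly to C6. The right side is an open chain of the same four carbons: a ketene at C5 and C6, with a vinyl group of C3 and C4 on C6 and C4 as its methylene end. C5-C4 breaks, and the ring is lost with it; no new bond joins two atoms that were apart. C5-C6 rises to a double bond, C3-C4 rises to a double bond, and C6-C3 drops to a single bond. All energies are electronic energies in the gas phase; by reaction energy is meant the difference between the reactant and the product, each at its lowest located minimum; the geometries come from B3LYP-D3(BJ)/def2-SVP and stay the same at both levels. From B3LYP-D3(BJ)/def2-SVP to ωB97M-V/def2-TZVP this step's reaction energy goes from -5.3 kcal/mol to -2.9 kcal/mol: the reaction energy shifts by +2.4 kcal/mol. Among the 919 steps counted for this class, shifts run from +1.2 kcal/mol to +4.1 kcal/mol in eight cases of ten, with a median of +2.6 kcal/mol; among those counted, this step lies inside that span. As to a further step of the class, the class's rule gives that step's reaction energy at ωB97M-V/def2-TZVP as the one at B3LYP-D3(BJ)/def2-SVP plus 2.6 kcal/mol, give or take 1.5 kcal/mol, that span's farthest reach from its median; it is the shift's spread that the margin measures: how near either level comes to the true value is another matter. Applied to this step, the rule turns -5.3 kcal/mol into -2.7 kcal/mol (plus 2.6 kcal/mol); at ωB97M-V/def2-TZVP the calculation gives -2.9 kcal/mol; the difference, 0.2 kcal/mol, is inside the margin.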